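The trifluoromethyl member is `FC(F)(F)[C:4]([CH:10]=[C:3]=[O:5])=[O:8].[CH2:7]=[O:9]>>FC(F)(F)[C:4]1=[CH:10][C:3](=[O:5])[O:9][CH2:7][O:8]1`, and the ethoxycarbonyl member is `CCOC(=O)[C:4](=[O:8])[CH:10]=[C:3]=[O:5].[CH2:7]=[O:9]>>CCOC(=O)[C:4]1=[CH:10][C:3](=[O:5])[O:9][CH2:7][O:8]1`. The two reactions shown share their class: either one, taken from left to right as drawn, is a [4+2] cycloaddition of an alpha-oxoketene with a carbonyl compound to a 1,3-dioxin-4-one.

In both members the left-hand side holds formaldehyde, with its double bond C7-O9. Beside it stands an alpha-oxoketene: the ketene carbon C3 carries O5 and is doubly bonded to C10, and C10 is singly bonded to the ketone carbon C4, which carries O8. The right-hand side of each reaction is one molecule with a six-membered ring. Its ring atoms, in sequence, are C4, C10, C3, O9, C7 and O8. Two bonds are new on that side, O8-C7 and C3-O9. Each of O8-C4, C10-C3 and C7-O9 drops to a single bond, and C4-C10 rises to a double bond. No pair of atoms bonded on the left-hand side ends up unbonded on the right-hand side. The one group that differs is the substituent on C4: a trifluoromethyl group in the trifluoromethyl member, an ethoxycarbonyl group in the ethoxycarbonyl member. On the left-hand side it is attached to the ketone carbon; on the right-hand side it is attached to that same atom, now a ring carbon. On both sides, then, the group sits directly on an atom whose bonds change.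

Both reaction energies are defined alike: the difference between the separate, relaxed molecules of the two sides, with the left-hand side subtracted; two reaction energies within 1.0 kcal/mol of each other are too close to call; otherwise the more negative one is named as the lower; only the level changes; the reaction energies stay electronic and in the gas phase; structures are not part of the comparison: reactants and products are those optimised at B3LYP-D3(BJ)/def2-SVP for both levels. The trifluoromethyl member's reaction energy at B3LYP-D3(BJ)/def2-SVP amounts to -35.2 kcal/mol, the ethoxycarbonyl member's to -33.0 kcal/mol; the trifluoromethyl member's reaction energy is the lower of the two, by 2.2 kcal/mol. At ωB97M-V/def2-TZVP, -34.1 kcal/mol is computed as the reaction energy of the trifluoromethyl member, -32.3 kcal/mol as that of the ethoxycarbonyl member; the two differ by 1.8 kcal/mol, with the trifluoromethyl member the lower. Subtracting the trifluoromethyl member's reaction energy from the ethoxycarbonyl member's gives the energy of a formal exchange: the ethoxycarbonyl member's reaction forwards, the trifluoromethyl member's backwards. The shifts from B3LYP-D3(BJ)/def2-SVP to ωB97M-V/def2-TZVP are +1.1 kcal/mol (the trifluoromethyl member) and +0.7 kcal/mol (the ethoxycarbonyl member): the difference goes from +2.2 kcal/mol to +1.8 kcal/mol, a change of 0.4 kcal/mol. Within the class (824 counted pairs from 468 reactions), 0.6 kcal/mol is the median size of a difference's change, 1.3 kcal/mol that of a reaction energy's shift; in eight pairs out of ten the change is 1.4 kcal/mol or less; ranking is possible at B3LYP-D3(BJ)/def2-SVP for 551 pairs: at ωB97M-V/def2-TZVP the ranking comes out the same in 472, opposite in 1, too close to call in 78; this pair was itself counted. In the case of one more pair from this class, the difference at ωB97M-V/def2-TZVP can be put equal to the one at B3LYP-D3(BJ)/def2-SVP, a rule that is off by 1.4 kcal/mol or less eight times out of ten; in 472 of the 551 ranked pairs the lower member stays the same; single reaction energies are shifted at least twice as much, 1.3 kcal/mol against 0.6 kcal/mol in the median; the counts compare one setting with the other and give no verdict on either level. This pair's own difference changes by 0.4 kcal/mol between the two settings, within the rule's 1.4 kcal/mol; and the trifluoromethyl member keeps the lower reaction energy from B3LYP-D3(BJ)/def2-SVP to ωB97M-V/def2-TZVP.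

How often such an estimate holds was counted on some computed cases of the class; for further cases it may hold less often.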